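When somebody quotes "the barrier" of this hydrogen shift, which number do they mean?

Let us start from the structures: `C[C:3]#[N+:7][N-:10][C:6](F)=[C:5](C)[CH3:2]>>C/[CH:3]=[N:7]/[N:10]=[C:6](/F)[C:5](C)=[CH2:2]`. C3 carries a methyl group and is tied by a triple bond to N7, which bears the positive charge; the negative charge sits on N10. N10 is bonded to C6, which carries the fluorine, and C6 is doubly bonded to C5, which bears two methyl groups. One of these is C2, and one of its hydrogens, H2, is the atom that moves. The H2-C2 bond breaks and the H2-C3 bond forms. In the same step, C2-C5 rises to a double bond, C5-C6 drops to a single bond, C6-N10 rises to a double bond and C3-N7 drops to a double bond.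

The step drawn here, read from left to right, is a [1,6] shift of hydrogen from a methyl group, cis to the dipole on the far carbon of the vinyl group, to the nitrile carbon of an N-vinyl nitrile imine, giving an azine.

This shift is one of two rival steps of this nitrile imine, and this calculation does not show it to beat the other, ring closure to a 4H-pyrazole; with fluorine on its inner carbon the product has an azine's skeleton, but strictly it is a hydrazonoyl fluoride.

Now your question. How high does the saddle point stand above the reactant? What becomes of that height when thermal terms enter, and what becomes of it when the level alone is changed?

As a starting point, the level is ωB97M-V/def2-TZVP//B3LYP-D3(BJ)/def2-SVP in the gas phase, the energies are given in electronic energy and a barrier is counted from the reactant at its lowest located minimum, unless something else is named. On that footing the hydrogen shift has a barrier of 26.0 kcal/mol in electronic energy above the reactant at its lowest located minimum at ωB97M-V/def2-TZVP//B3LYP-D3(BJ)/def2-SVP in the gas phase.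

Now go from one kind of energy to the next. The zero-point correction leaves a barrier of 23.5 kcal/mol in electronic energy with zero-point energy above the reactant at its lowest located minimum at ωB97M-V/def2-TZVP//B3LYP-D3(BJ)/def2-SVP in the gas phase. At B3LYP-D3(BJ)/def2-SVP in the gas phase, electronic energy with zero-point energy in place of electronic energy lowers the barrier, counted from the reactant at its lowest located minimum, by 2.5 kcal/mol. Enthalpy brings a barrier of 22.5 kcal/mol in enthalpy above the reactant at its lowest located minimum at ωB97M-V/def2-TZVP//B3LYP-D3(BJ)/def2-SVP in the gas phase. At B3LYP-D3(BJ)/def2-SVP in the gas phase, enthalpy in place of electronic energy lowers the barrier, counted from the reactant at its lowest located minimum, by 3.5 kcal/mol.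

The free energy of activation is the difference in Gibbs free energy between the saddle point and the reactant, with enthalpy and entropy both counted at a chosen temperature. With harmonic vibrations throughout, the step has a barrier of 25.2 kcal/mol in free energy (harmonic, 1 atm) above the reactant at its lowest located minimum at ωB97M-V/def2-TZVP//B3LYP-D3(BJ)/def2-SVP in the gas phase. At B3LYP-D3(BJ)/def2-SVP in the gas phase, free energy (harmonic, 1 atm) in place of electronic energy moves the barrier, counted from the reactant at its lowest located minimum, by 0.8 kcal/mol: the two values count as about the same. Treating the low modes after Grimme gives a barrier of 24.6 kcal/mol in free energy (low modes after Grimme, 1 atm) above the reactant at its lowest located minimum at ωB97M-V/def2-TZVP//B3LYP-D3(BJ)/def2-SVP in the gas phase. At B3LYP-D3(BJ)/def2-SVP in the gas phase, free energy (low modes after Grimme, 1 atm) in place of electronic energy lowers the barrier, counted from the reactant at its lowest located minimum, by 1.4 kcal/mol.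

The standard state is the next thing to change. The harmonic treatment then gives a barrier of 25.2 kcal/mol in free energy (harmonic, 1 M) above the reactant at its lowest located minimum at ωB97M-V/def2-TZVP//B3LYP-D3(BJ)/def2-SVP in the gas phase. The Grimme treatment gives a barrier of 24.6 kcal/mol in free energy (low modes after Grimme, 1 M) above the reactant at its lowest located minimum at ωB97M-V/def2-TZVP//B3LYP-D3(BJ)/def2-SVP in the gas phase.

Now keep the geometries and change the level. One set of structures, the saddle point and the minima on both sides as optimised at B3LYP-D3(BJ)/def2-SVP, gives a barrier in electronic energy above the reactant at its lowest located minimum in the gas phase of 24.7 kcal/mol at B3LYP-D3(BJ)/def2-SVP, 23.6 kcal/mol at B3LYP-D3(BJ)/6-31G(d), 23.4 kcal/mol at PBE0-D3(BJ)/def2-TZVP, 25.6 kcal/mol at ωB97X-D/def2-TZVP and 26.0 kcal/mol at ωB97M-V/def2-TZVP. Taken one by one against the level of the geometries, from B3LYP-D3(BJ)/def2-SVP to B3LYP-D3(BJ)/6-31G(d)//B3LYP-D3(BJ)/def2-SVP the barrier, counted from the reactant at its lowest located minimum, falls by 1.1 kcal/mol; both barriers are in electronic energy in the gas phase. The next comparison runs the same way: from B3LYP-D3(BJ)/def2-SVP to PBE0-D3(BJ)/def2-TZVP//B3LYP-D3(BJ)/def2-SVP the barrier, counted from the reactant at its lowest located minimum, falls by 1.3 kcal/mol; both barriers are in electronic energy in the gas phase. And from B3LYP-D3(BJ)/def2-SVP to ωB97X-D/def2-TZVP//B3LYP-D3(BJ)/def2-SVP the barrier, counted from the reactant at its lowest located minimum, moves by 0.9 kcal/mol: the two values count as about the same; both barriers are in electronic energy in the gas phase.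

Where does the step lead? The step has a -25.7 kcal/mol reaction energy in electronic energy between the minima at the two ends of the path at B3LYP-D3(BJ)/def2-SVP in the gas phase. It also has a -31.6 kcal/mol reaction energy in electronic energy between the minima at the two ends of the path at ωB97M-V/def2-TZVP//B3LYP-D3(BJ)/def2-SVP in the gas phase.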